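`COC(=O)[C:9]#[N+:4][N-:2]C.Fc1ccc([C:6]#[CH:7])cc1`

Study notes, one step. Read the groups off the drawing before anything else. C9 carries the methyl ester group and is drawn triple-bonded to N4, which holds the formal positive charge. N2 sits next to N4, holds the formal negative charge and carries a methyl group. On the alkyne, C6 carries the para-fluorophenyl ring and C7 carries a hydrogen.

The step as drawn: `COC(=O)[C:9]#[N+:4][N-:2]C.Fc1ccc([C:6]#[CH:7])cc1>>COC(=O)[c:9]1[n:4][n:2](C)[c:6](-c2ccc(F)cc2)[cH:7]1`.

The step drawn here, read from left to right, is a 1,3-dipolar cycloaddition of a nitrile imine to an alkyne.

Two bonds form: C9-C7 and N2-C6. The product has a five-membered ring of C9, N4, N2, C6 and C7, with the ester group on C9, the methyl group on N2 and the para-fluorophenyl ring on C6.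

Now, what to expect from these structures alone. The forecaster reasoned that the dipole was a high-energy species. From that it expected an easy addition to the alkyne. The forecaster also reasoned that the reaction energy should come mainly from turning two triple bonds and a charge-separated dipole into an aromatic ring with two new bonds. It expected a step that runs downhill.

Next question: how high is the climb? One convention for what comes: unless something else is named, barriers are counted from the separated molecules and given in electronic energy, in the gas phase, at ωB97M-V/def2-TZVP//B3LYP-D3(BJ)/def2-SVP. The calculation gives a barrier that comes to 7.4 kcal/mol above the separated molecules, in electronic energy at ωB97M-V/def2-TZVP//B3LYP-D3(BJ)/def2-SVP in the gas phase. The blind forecast of 11.0 kcal/mol for the barrier in electronic energy above the separated molecules at ωB97M-V/def2-TZVP//B3LYP-D3(BJ)/def2-SVP in the gas phase came out 3.6 kcal/mol too high.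

Now the other kinds of energy for the same saddle point. Zero-point energy is the vibrational energy a molecule keeps even in its lowest vibrational state. The barrier, counted from the separated molecules, moves by 0.3 kcal/mol when electronic energy with zero-point energy takes the place of electronic energy at B3LYP-D3(BJ)/def2-SVP in the gas phase: the two values count as about the same. Enthalpy is the next term. The barrier, counted from the separated molecules, moves by 0.2 kcal/mol when enthalpy takes the place of electronic energy at B3LYP-D3(BJ)/def2-SVP in the gas phase: the two values count as about the same.

Free energy comes after that. The harmonic treatment brings a barrier that comes to 19.5 kcal/mol above the separated molecules, in free energy (harmonic, 1 atm) at ωB97M-V/def2-TZVP//B3LYP-D3(BJ)/def2-SVP in the gas phase. The barrier, counted from the separated molecules, rises by 12.1 kcal/mol when free energy (harmonic, 1 atm) takes the place of electronic energy at B3LYP-D3(BJ)/def2-SVP in the gas phase. A second treatment of the low modes brings a barrier that comes to 20.9 kcal/mol above the separated molecules, in free energy (low modes after Grimme, 1 atm) at ωB97M-V/def2-TZVP//B3LYP-D3(BJ)/def2-SVP in the gas phase. Moving the standard state leaves the harmonic route at a barrier that comes to 17.7 kcal/mol above the separated molecules, in free energy (harmonic, 1 M) at ωB97M-V/def2-TZVP//B3LYP-D3(BJ)/def2-SVP in the gas phase. The same move on the low-mode route leaves a barrier that comes to 19.0 kcal/mol above the separated molecules, in free energy (low modes after Grimme, 1 M) at ωB97M-V/def2-TZVP//B3LYP-D3(BJ)/def2-SVP in the gas phase.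

Last, where the step leads. The path ends with a reaction energy that comes to -105.5 kcal/mol between the minima at the two ends of the path, in electronic energy at B3LYP-D3(BJ)/def2-SVP in the gas phase. The step also has a reaction energy that comes to -110.8 kcal/mol between the minima at the two ends of the path, in electronic energy at ωB97M-V/def2-TZVP//B3LYP-D3(BJ)/def2-SVP in the gas phase. The two sides show a reaction energy that comes to -115.1 kcal/mol between the separate, relaxed molecules of the two sides, in electronic energy at ωB97M-V/def2-TZVP//B3LYP-D3(BJ)/def2-SVP in the gas phase. The blind forecast of -77.0 kcal/mol for the reaction energy in electronic energy between the separate, relaxed molecules of the two sides at ωB97M-V/def2-TZVP//B3LYP-D3(BJ)/def2-SVP in the gas phase came out 38.1 kcal/mol too high.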